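The forecaster in this case could see the structures of the two partners and of the product, the bonds that change, the level and the medium. It saw no number of the calculation: no energy, no length and no bond order. The reaction as drawn is `C[CH:6]=[N+:7]=[N-:2].CS[C:1](C)=[CH2:8]>>CS[C@:1]1(C)[N:2]=[N:7][C@@H:6](C)[CH2:8]1`.

The step drawn here, read from left to right, is a 1,3-dipolar cycloaddition of a diazo compound to an alkene. Partner A is `C[CH:6]=[N+:7]=[N-:2]`, which bears N2, C6 and N7, and partner B is `[CH2:8]=[C:1](C)SC`, which bears C1 and C8. On the drawing, N7 stands between C6 and N2 in partner A, and C6 carries a methyl group and a hydrogen. In partner B, C1 and C8 are the two ends of the double bond: C8 is a methylene end, while C1 carries a methyl group and a methylthio group. The new bonds C6-C8 and N2-C1 close a ring of five atoms, namely C1, N2, N7, C6 and C8. C6-N7 and C8-C1 each drop to a single bond in the product.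

The forecaster reasoned that partner A should act as a nucleophile through its highest occupied orbital. That orbital was expected to be largest at the carbon end, at C6. The forecaster mistakenly judged that the lowest unoccupied orbital of partner B should be largest at C8, which the π-donating methylthio group makes the nucleophilic end of the double bond, not the electrophilic one. The forecaster concluded that C6-C8 should be the shorter contact at the transition state. It expected N2-C1 to be the longer one since C1 carries the sulfur group and a methyl group. The forecaster argued that the sulfur group should make partner B a poor acceptor and so raise the barrier. The forecaster reasoned that bringing two molecules together should add a further cost in free energy. The forecaster reasoned that both forming bonds should stay distant from their product values at the transition state. It reasoned that the partners should be only mildly distorted. The forecaster concluded that the transition state should be early.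

Now the calculation. Unless the sentence names something else, read every energy as free energy (low modes after Grimme, 1 M) at ωB97X-D/def2-TZVP on geometries from B3LYP-D3(BJ)/def2-SVP in the gas phase and every barrier as measured from the separated molecules. The calculation finds a simple profile for this step: the path has a single stage. Among the orbitals of the separated partners, the gap from the HOMO of partner B to the LUMO of partner A at B3LYP-D3(BJ)/def2-SVP, 4.6 eV, is smaller than the gap from the HOMO of partner A to the LUMO of partner B at B3LYP-D3(BJ)/def2-SVP, 5.8 eV.

The height of the barrier can be traced through its parts. The 17.6 kcal/mol of electronic energy to distort partner A, the 6.8 kcal/mol of electronic energy to distort partner B and the electronic interaction energy of -14.4 kcal/mol between them add up to the barrier of 10.0 kcal/mol in electronic energy above the separated molecules at B3LYP-D3(BJ)/def2-SVP in the gas phase. Free energy is the next question. Level after level on the same structures (the saddle point and the minima on both sides, from B3LYP-D3(BJ)/def2-SVP), the barrier in free energy (low modes after Grimme, 1 M) above the separated molecules in the gas phase reads 22.7 kcal/mol at B3LYP-D3(BJ)/def2-SVP, 25.2 kcal/mol at B3LYP-D3(BJ)/def2-TZVP, 25.4 kcal/mol at M06-2X/6-311+G(d,p), 26.2 kcal/mol at ωB97X-D/def2-SVP and 28.8 kcal/mol at ωB97X-D/def2-TZVP. The blind forecast of 24.0 kcal/mol for the barrier in free energy (low modes after Grimme, 1 M) above the separated molecules at ωB97X-D/def2-TZVP//B3LYP-D3(BJ)/def2-SVP in the gas phase lies 4.8 kcal/mol under the calculated value. The step as a whole comes out with a reaction energy of -22.2 kcal/mol at ωB97X-D/def2-TZVP//B3LYP-D3(BJ)/def2-SVP in the gas phase, in free energy (low modes after Grimme, 1 M), between the separate, relaxed molecules of the two sides.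

The geometry of the saddle point comes next. The optimised structure has a C6-C8 distance of 2.21 Å at the transition state, and the path ends with a C6-C8 distance of 1.53 Å at the product end of the path. The blind forecast of 2.15 Å for C6-C8 at the transition state is 0.06 Å shorter than the calculated value and counts as a hit. The carbon-nitrogen contact stands at an N2-C1 distance of 2.39 Å, and the path ends with an N2-C1 distance of 1.50 Å at the product end of the path. The blind forecast of 2.45 Å for N2-C1 at the transition state is 0.06 Å longer than the calculated value and counts as a hit.

What remains is the electronic state of the saddle point. The charges are IAO charges and the bond orders are of Wiberg's kind, in the IAO basis, at B3LYP-D3(BJ)/def2-SVP. Partner A has given up 0.08 e of charge at the transition state, and partner B has taken up 0.08 e of charge at the transition state. The bonds of the partners themselves stand at a C6-N7 bond order of 1.29 at the transition state, a C8-C1 bond order of 1.56 and an N7-N2 bond order of 2.26. For the forming bonds, the bond order of C6-C8 at the transition state, 0.35, is larger than that of N2-C1, 0.25. C6-C8 has covered 36% of the way to its product bond order at the transition state, and N2-C1 has covered 26% of the way to its product bond order. On average the two forming bonds stand at 31% of their change in bond order, with a synchronicity of 0.84 at the transition state. The blind forecast that the transition state would be early holds: this is an early transition state.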